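Look first at what sits on the reacting atoms in `C[N:6]=[N+:5]=[N-:2].CC(C)O[C:7]1=[CH:9]CCC1>>CC(C)O[C@@:7]12CCC[C@@H:9]1[N:6](C)[N:5]=[N:2]2`. N6 carries a methyl group, and N2 is the open end of the azide. C7 carries the isopropoxy group through its oxygen, C9 carries one hydrogen, and both carbons belong to a five-membered ring. The step drawn here, read from left to right, is a 1,3-dipolar cycloaddition of an azide to an alkene. Which bonds must form? N6-C9 and N2-C7 form, so a second five-membered ring closes on the first. C9-C7 drops to a single bond, and N6-N5 drops to a single bond.

How high should the barrier be? The forecaster reasoned that the isopropoxy group polarizes the double bond and makes C9 the nucleophilic carbon. It reasoned that C9 would pair better with N2 and that the pairing drawn here would be the poorer electronic match. The forecaster expected this poorer match to raise the barrier. And the overall energy? The forecaster reasoned that two pi bonds become two sigma bonds. It expected a clearly exothermic step, with the lost conjugation at the oxygen and the new fused ring taking back part of the gain.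

Before any number, you need the convention: unless something else is named, an energy here is an electronic energy at ωB97M-V/def2-TZVP on geometries from B3LYP-D3(BJ)/def2-SVP in the gas phase and a barrier is counted from the separated molecules. The calculation finds a 23.1 kcal/mol barrier above the separated molecules, in electronic energy at ωB97M-V/def2-TZVP//B3LYP-D3(BJ)/def2-SVP in the gas phase. On the height of this saddle point, the blind forecast of 24.0 kcal/mol for the barrier in electronic energy above the separated molecules at ωB97M-V/def2-TZVP//B3LYP-D3(BJ)/def2-SVP in the gas phase lies 0.9 kcal/mol over the calculated value and counts as a hit.

What happens when you change the kind of energy? Next comes a 23.8 kcal/mol barrier above the separated molecules, in electronic energy with zero-point energy at ωB97M-V/def2-TZVP//B3LYP-D3(BJ)/def2-SVP in the gas phase. After that stands a 23.3 kcal/mol barrier above the separated molecules, in enthalpy at ωB97M-V/def2-TZVP//B3LYP-D3(BJ)/def2-SVP in the gas phase. The free energy of activation is the difference in free energy between the transition state and the starting point, at a chosen temperature and standard state. For this step you get a 36.3 kcal/mol barrier above the separated molecules, in free energy (harmonic, 1 atm) at ωB97M-V/def2-TZVP//B3LYP-D3(BJ)/def2-SVP in the gas phase. The low modes have their own treatment, which brings a 37.0 kcal/mol barrier above the separated molecules, in free energy (low modes after Grimme, 1 atm) at ωB97M-V/def2-TZVP//B3LYP-D3(BJ)/def2-SVP in the gas phase. The other standard state brings a 34.4 kcal/mol barrier above the separated molecules, in free energy (harmonic, 1 M) at ωB97M-V/def2-TZVP//B3LYP-D3(BJ)/def2-SVP in the gas phase. With the low modes treated at that standard state, you arrive at a 35.1 kcal/mol barrier above the separated molecules, in free energy (low modes after Grimme, 1 M) at ωB97M-V/def2-TZVP//B3LYP-D3(BJ)/def2-SVP in the gas phase.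

From where do you count? The two partners also form a complex, and that minimum is a starting point of its own. Counting from there, you have a 26.6 kcal/mol barrier above the complex of the two partners, in electronic energy at ωB97M-V/def2-TZVP//B3LYP-D3(BJ)/def2-SVP in the gas phase. The same zero also carries a 28.5 kcal/mol barrier above the complex of the two partners, in free energy (harmonic, 1 atm) at ωB97M-V/def2-TZVP//B3LYP-D3(BJ)/def2-SVP in the gas phase.

Where does the step lead? The path ends at a -29.8 kcal/mol reaction energy between the minima at the two ends of the path, in electronic energy at ωB97M-V/def2-TZVP//B3LYP-D3(BJ)/def2-SVP in the gas phase. The geometry level gives a -24.5 kcal/mol reaction energy between the minima at the two ends of the path, in electronic energy at B3LYP-D3(BJ)/def2-SVP in the gas phase. The two sides apart show a -33.9 kcal/mol reaction energy between the separate, relaxed molecules of the two sides, in electronic energy at ωB97M-V/def2-TZVP//B3LYP-D3(BJ)/def2-SVP in the gas phase. The blind forecast of -30.0 kcal/mol for the reaction energy in electronic energy between the separate, relaxed molecules of the two sides at ωB97M-V/def2-TZVP//B3LYP-D3(BJ)/def2-SVP in the gas phase lies 3.9 kcal/mol over the calculated value.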